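Note to self, start with the groups in `C[C:4](=[CH2:1])[CH-:2][N+:6](c1ccccc1F)=[CH2:7]>>C[C:4]1=[CH:2][N:6](c2ccccc2F)[CH2:7][CH2:1]1`: N6 carries an aryl ring with fluorine ortho to the nitrogen, and C4 carries a methyl group. The step drawn here, read from left to right, is a 1,5-electrocyclisation of a C-vinyl azomethine ylide. On the reactant side, N6 has a formal positive charge and is double-bonded to C7, a methylene end with two hydrogens. Its other carbon neighbour in the chain, C2, has one hydrogen and a formal negative charge. C2 is joined to C4, and C4 is double-bonded to C1, the second methylene end. The chain C1, C4, C2, N6, C7 is open, with the two methylene ends at its termini. The product has no formal charges. It is a five-membered ring containing one nitrogen and one carbon-carbon double bond. The new bond is C7-C1, between the two methylene ends, and it closes that ring. N6-C7 drops to a single bond, and C4-C1 drops to a single bond as well. C2-C4 rises to a double bond. No bond between labelled atoms is gone outright. By reaction energy is meant the difference between the reactant and the product, each at its lowest located minimum; one set of geometries, optimised at B3LYP-D3(BJ)/def2-SVP, serves both levels; all energies are electronic energies in the gas phase. For this step the calculation gives a reaction energy of -45.7 kcal/mol at B3LYP-D3(BJ)/def2-SVP and of -49.3 kcal/mol at ωB97M-V/def2-TZVP; that is a shift of -3.6 kcal/mol. In this class, with 124 steps counted, the median shift is -6.4 kcal/mol and eight of ten fall between -8.1 kcal/mol and -3.9 kcal/mol; among those counted, this step lies over that span. For a further step in this class, its reaction energy at B3LYP-D3(BJ)/def2-SVP less 6.4 kcal/mol stands for the one at ωB97M-V/def2-TZVP, usually to within 2.5 kcal/mol, as far as that span reaches from the median; that margin is on the change of level alone. Applied to this step, the rule turns -45.7 kcal/mol into -52.1 kcal/mol (less 6.4 kcal/mol); the value computed at ωB97M-V/def2-TZVP is -49.3 kcal/mol; 2.8 kcal/mol apart, outside the margin.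

How often such an estimate holds was counted on some computed cases of the class; for further cases it may hold less often.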